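`O=[C:1]1[O:5][C@@H:10]2[CH:7]=[CH:2][C@@:9]1(C(F)(F)F)[C:3](c1cccs1)=[CH:11]2`

What does exchanging the trifluoromethyl group on C3 for a 2-thienyl group do to the barrier for loss of carbon dioxide from this bridged ring system, and what differs at the transition state?

The 2-thienyl member reacts as drawn: `O=[C:1]1[O:5][C@@H:10]2[CH:7]=[CH:2][C@@:9]1(C(F)(F)F)[C:3](c1cccs1)=[CH:11]2>>O=[C:1]=[O:5].FC(F)(F)[c:9]1[cH:2][cH:7][cH:10][cH:11][c:3]1-c1cccs1`. The trifluoromethyl member, `O=[C:1]1[O:5][C@@H:10]2[CH:7]=[CH:2][C@@:9]1(C(F)(F)F)[C:3](C(F)(F)F)=[CH:11]2`, differs in that one group alone. Both members carry a trifluoromethyl group on C9, and in both C1 and O5 form a two-atom bridge from C9 to C10. The bonds that tie this bridge to the ring are C9-C1 and C10-O5, and both break in the same step. C1 and O5 leave as carbon dioxide. The six carbons C9, C2, C7, C10, C11 and C3 stay behind as a benzene ring.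

The varied group stands on C3, an atom bonded directly to C9, which gives up its bond to C1. C3 is also bonded to C11, and C11 to C10, the atom that gives up its bond to O5. The change therefore sits beside one reacting centre and one atom further from the other. Three questions are open. Does the barrier respond to the group? Which breaking bond differs between the two transition states? How evenly do the two bonds break in each member?

For the energies, the level is ωB97M-V/def2-TZVP//B3LYP-D3(BJ)/def2-SVP in the gas phase and the energies are given in electronic energy, unless something else is named; a barrier is counted from the reactant at its lowest located minimum. Across the pair, going from the trifluoromethyl member to the 2-thienyl member lowers the barrier in electronic energy above the reactant at its lowest located minimum at ωB97M-V/def2-TZVP//B3LYP-D3(BJ)/def2-SVP in the gas phase by 1.1 kcal/mol, from 20.0 kcal/mol to 18.9 kcal/mol.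

The bond beside the change is C9-C1, and its length comes up next. The trifluoromethyl member shows a C9-C1 distance of 1.83 Å at the transition state of the trifluoromethyl member, and the 2-thienyl member shows a C9-C1 distance of 1.80 Å at the transition state of the 2-thienyl member.

For how far a bond has changed, by bond order is meant the Wiberg bond order in the IAO basis, at B3LYP-D3(BJ)/def2-SVP. Turning to C10-O5, the two members are about the same in the C10-O5 distance and the mean share of their change in bond order that the two breaking bonds have made, all at the transition state. Within the 2-thienyl member, at the transition state of the 2-thienyl member, C9-C1 is less advanced than C10-O5.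

How evenly do the two breaking bonds share the change? The synchronicity at the transition state of the trifluoromethyl member, 0.83, is larger than that at the transition state of the 2-thienyl member, 0.75.

Where does the step end? The 2-thienyl member arrives at carbon dioxide and `FC(F)(F)c1ccccc1-c1cccs1`, and the trifluoromethyl member at carbon dioxide and `FC(F)(F)c1ccccc1C(F)(F)F`. For these two ends, the reaction energy in electronic energy between the separate, relaxed molecules of the two sides at ωB97M-V/def2-TZVP//B3LYP-D3(BJ)/def2-SVP in the gas phase for the trifluoromethyl member, -47.0 kcal/mol, and that for the 2-thienyl member, -46.1 kcal/mol, are about the same.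

Last, for the barrier of the pair, the barrier in electronic energy above the reactant at its lowest located minimum at B3LYP-D3(BJ)/def2-SVP in the gas phase for the 2-thienyl member, 13.7 kcal/mol, is lower than that for the trifluoromethyl member, 15.0 kcal/mol.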